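`c1coc([C:11]2=[CH:6][CH2:13][CH2:9][CH:1]=[CH:4]2)c1.O=C1OC(=O)[CH:5]=[CH:7]1`

Student: How far does the barrier of this step depend on the calculation behind it, and what do I allow for on a next step of its kind?

Tutor: Let us go through it patiently. A furan ring sits on C11 of the dihydroarene `C1=CC(c2ccco2)=CCC1`, and a carbonyl carbon sits next to each of C5 and C7 in the alkene `O=C1C=CC(=O)O1`. That alkene is maleic anhydride, a five-membered ring. The whole reaction as drawn is `c1coc([C:11]2=[CH:6][CH2:13][CH2:9][CH:1]=[CH:4]2)c1.O=C1OC(=O)[CH:5]=[CH:7]1>>c1coc(-[c:11]2[cH:4][cH:1][cH:9][cH:13][cH:6]2)c1.O=C1OC(=O)[CH2:5][CH2:7]1`. The step drawn here, read from left to right, is a transfer of two hydrogens from a dihydroarene to an alkene, drawn as one step.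

The six-membered ring of the dihydroarene runs through C11, C6, C13, C9, C1 and C4. C13 and C9 are its two saturated carbons, neighbours in the ring, and each bears two hydrogens. H13 on C13 and H9 on C9 are the two that are transferred. The other four ring carbons make up a conjugated diene, with C11-C6 and C1-C4 as its double bonds. C6 links C13 to the carbon that carries the furan ring, and C1 links C9 to C4. In the alkene, C5 and C7 share the double bond and each bears one hydrogen.

Now the changes. H13-C13 and C9-H9 break, while H13-C7 and H9-C5 form. C7-C5 drops to a single bond. In the six-membered ring, C13-C9, C13-C6, C9-C1 and C11-C4 gain double-bond character, and C1-C4 and C11-C6, double bonds as drawn, are now bonds of a benzene ring. That new benzene ring carries the furan ring on C11, and C5 and C7 each bear two hydrogens in a saturated anhydride ring.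

On geometries from B3LYP-D3(BJ)/def2-SVP throughout: electronic energies in the gas phase, with barriers from the separated molecules. This step's barrier is 15.5 kcal/mol at B3LYP-D3(BJ)/def2-SVP and 19.6 kcal/mol at B3LYP-D3(BJ)/def2-TZVP: it moves by +4.1 kcal/mol. Eight of ten of the 33 steps of its class computed alike show a move between +3.4 kcal/mol and +4.9 kcal/mol, with a median of +4.1 kcal/mol: this step lies inside that span. The barrier at B3LYP-D3(BJ)/def2-SVP with the class's median added came within 0.8 kcal/mol of the barrier at B3LYP-D3(BJ)/def2-TZVP in eight of ten or more of these steps: allow for as much on a next step of the class. For this step too the sum came within the allowance: 19.6 kcal/mol, 0.0 kcal/mol from its barrier at B3LYP-D3(BJ)/def2-TZVP; taken as it is, the barrier at B3LYP-D3(BJ)/def2-SVP misses that at B3LYP-D3(BJ)/def2-TZVP by 4.1 kcal/mol; this step is one of the 33 steps counted. With the geometries unchanged, a better level, ωB97M-V/def2-TZVP, gives this step a barrier of 28.8 kcal/mol.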